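Notes on one step. Visible to the forecaster: the two structures, the bonds that change, the level, the medium and the question asked. Hidden: every number of the calculation.

The reaction as drawn: `c1cc(ccc1-c1sc(/[CH:5]=[N:4]\c2ccc(cc2)F)cc1)Cl.C1C[N:1]([C@@H](C1)[C:3](=O)[OH:9])/[CH:8]=[CH:6]\C>>c1(-c2ccc([C@@H:5]([NH:4]c3ccc(cc3)F)[C@@H:6](C)/[CH:8]=[N+:1]3/[C@H]([C:3](=O)[O-:9])CCC3)s2)ccc(cc1)Cl`.

In kind, the step is an addition of a proline enamine to an imine.

Reading the drawing: in the substrate C5 is double-bonded to N4. In the propanal proline enamine C6 is double-bonded to C8, N1 is bonded to C8, and H9 is bonded to O9 of the acid group. C5-C6 forms, N4-H9 forms and H9-O9 breaks.

The forecaster reasoned that C6 would attack C5 while O9 handed H9 over to N4. It pictured a cyclic arrangement that would hold the imine close to the enamine. The forecaster judged the imine to be only a modest electrophile in need of activation by the acid. It expected C5 to become much more electrophilic as H9 moved toward N4. The forecaster argued that separating charge would be costly in the gas phase, so proton transfer should be well advanced at the saddle point. H9 should be stretched away from O9 and shared, short of full delivery to N4. The forming C5-C6 bond should be fairly advanced too.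

For the energy, the forecaster reasoned that attraction and dispersion between the two partners would offset much of the electronic cost. It expected the transition state to lie near the separate molecules in electronic energy. Joining two molecules in the gas phase should carry an entropic penalty in free energy, and a residual electronic barrier should come on top of it.

Now the calculation.

A neural network potential named OrbMol v2 gave coordinates and energies.

For these notes, gas-phase free energy (1 atm, 298 K, Grimme's treatment of low modes) is meant, counted from the separated molecules.

The step costs a 26.7 kcal/mol barrier. The path was traced from a single initial conformer.

The blind guess of 17.0 kcal/mol for the barrier lies 9.7 kcal/mol under the calculated value.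

The step as drawn also carries a 10.9 kcal/mol reaction energy, between the separate, relaxed molecules of both sides.

On to the new carbon-carbon bond. The saddle point has C5-C6 of length 2.23 Å at the saddle.

The forecast of 2.05 Å for C5-C6 is 0.18 Å shorter than the calculated value.

The product has C5-C6 at 1.56 Å at the product end of the path.

Next, the bond orders: GFN2-xTB yielded the Wiberg bond orders.

For the carbon skeleton, the saddle point shows a C5-C6 bond order of 0.31 at the saddle point. The enamine part has a C8-C6 bond order of 1.40 and an N1-C8 bond order of 1.40. The imine part has an N4-C5 bond order of 1.37, and the acid group has an O9-C3 bond order of 1.42.

Then the proton. Its two contacts at the transition state show an N4-H9 bond order of 0.78 and an H9-O9 bond order of 0.10.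

On the nitrogen side, the saddle point has N4-H9 at 1.05 Å in the transition state, and the product has an N4-H9 distance of 1.02 Å at the end of the path.

On the oxygen side, the reactant has H9-O9 at 0.98 Å at the reactant end of the path, and the saddle point has H9-O9 of length 1.59 Å at the saddle.

The guess of 1.20 Å for H9-O9 is 0.39 Å shorter than the calculated value. The potential stands in for ωB97M-V/def2-TZVPD. A correction fitted to DFT on similar steps lowered the energy of the saddle point by three tenths of a kcal/mol.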